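Exam question: from the drawn structures of the step `O=[N+]([O-])c1cccc([N:8]=[N+:1]=[N-:3])c1.N#C[C:2](C#N)=[CH2:4]>>N#C[C:2]1(C#N)[N:8](c2cccc([N+](=O)[O-])c2)[N:1]=[N:3][CH2:4]1`, how does it run and how high is its barrier?

Which of the two new bonds gets going first, the one at the carbon with two cyano groups or the one at the methylene end?

As drawn, from left to right, this step is a 1,3-dipolar cycloaddition of an azide to an alkene.

Partner A is `[N-:3]=[N+:1]=[N:8]c1cccc([N+](=O)[O-])c1`, which bears N1, N3 and N8, and partner B is `[CH2:4]=[C:2](C#N)C#N`, which bears C2 and C4. In partner A the chain N8, N1, N3 hangs on a benzene ring at N8, and a nitro group stands meta to it. In partner B, C2 carries both cyano groups and C4 is the methylene end. Two bonds form: N8-C2 and N3-C4. N8-N1 and C2-C4 each drop to a single bond. The product holds a five-membered ring of C2, N8, N1, N3 and C4. The two ends of partner B differ, and the two ends of the chain in partner A differ as well. Do both bonds grow at one pace? Which partner gives up electrons on the way? What does it cost to bend each into shape?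

The optimised saddle point has 2.31 Å for N8-C2 and 1.87 Å for N3-C4 at the transition state. The ring closes with N8-C2 measuring 1.47 Å at the product end of the path and N3-C4 measuring 1.47 Å. By bond order is meant the Wiberg bond order in the IAO basis, by charge the IAO charge, at B3LYP-D3(BJ)/def2-SVP. On that measure, N8-C2 has covered 24% of the way to its product bond order at the transition state, and N3-C4 has covered 52% of the way to its product bond order. As for the sequence, along the path N3-C4 changes before N8-C2. Along the path the bonds change in one stage, and the transition state is early. The bonds already present show an N8-N1 bond order of 1.43 at the transition state, a C2-C4 bond order of 1.34 and an N3-N1 bond order of 2.03.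

Now the electrons: which way do they go? Partner A has given up 0.09 e of charge at the transition state, and partner B has taken up 0.09 e of charge at the transition state. For the frontier orbitals, the gap from the HOMO of partner A to the LUMO of partner B at B3LYP-D3(BJ)/def2-SVP, 4.0 eV, is smaller than the gap from the HOMO of partner B to the LUMO of partner A at B3LYP-D3(BJ)/def2-SVP, 5.9 eV.

How high is the climb? Unless the sentence names something else, read every energy as electronic energy at M06-2X/def2-TZVP on geometries from B3LYP-D3(BJ)/def2-SVP in the gas phase and every barrier as measured from the separated molecules. The calculation gives a barrier of 20.9 kcal/mol above the separated molecules, in electronic energy at M06-2X/def2-TZVP//B3LYP-D3(BJ)/def2-SVP in the gas phase. Bending the partners into shape is the next item: the electronic distortion energy of partner A at B3LYP-D3(BJ)/def2-SVP in the gas phase, 22.8 kcal/mol, is larger than that of partner B, 9.7 kcal/mol. Where does the step end? On the product side stands a -15.2 kcal/mol reaction energy between the separate, relaxed molecules of the two sides, in electronic energy at M06-2X/def2-TZVP//B3LYP-D3(BJ)/def2-SVP in the gas phase.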